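A: Take `C1CC1[C@H:8]1[N:1]=[CH:3][CH2:2]1`. It is a four-membered ring of C8, N1, C3 and C2, and the one group on it is a cyclopropyl group, on C8.

B: What stands next to C8 in the ring?

A: N1 on one side and the methylene carbon C2 on the other. C8 bears one hydrogen besides the cyclopropyl group, and it is drawn as a stereocentre. N1 carries no hydrogen and has its double bond to C3, so C3 bears one hydrogen and C2 bears two.

B: Where does that ring go?

A: To `C1CC1/[CH:8]=[N:1]\[CH:3]=[CH2:2]`, an open chain running C8, N1, C3, C2, with the cyclopropyl group still on C8.

B: Which ring bond is lost?

A: C2-C8, the single bond between the two saturated ring carbons, breaks. No new bond forms between atoms that were apart.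

B: That leaves the double bonds to sort out.

A: N1-C8 rises to a double bond and C2-C3 rises to a double bond, while C3-N1 drops to a single bond. The chain as drawn has two double bonds, joined through the single bond between N1 and C3.

B: So C3 changes partner for its double bond, from N1 to C2?

A: Yes, and N1 takes C8 as its new partner. C8 is a stereocentre no longer: it bears the cyclopropyl group, one hydrogen and the double bond to N1. The three-membered ring of the cyclopropyl group stands unchanged on both sides as drawn.

B: What does opening the four-membered ring cost?

A: Energies are electronic, at B3LYP-D3(BJ)/def2-SVP; the barrier is counted from the minimum at the reactant end of the path; each number in a solvent rests on single points at the gas-phase geometries and is set against the gas phase; 0.5 kcal/mol or less counts as about the same. In the calculation this ring opening has a barrier of 35.9 kcal/mol in the gas phase.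

B: The conductor-like model raises the barrier by 0.4 kcal/mol in acetonitrile and raises it by 0.2 kcal/mol in toluene: both count as about the same as in the gas phase.

A: SMD raises the barrier by 1.2 kcal/mol in acetonitrile and raises it by 0.9 kcal/mol in toluene.

B: Between the conductor-like model and SMD the barrier differs most for acetonitrile: by 0.8 kcal/mol, SMD's being the higher.

A: By charge is meant the IAO charge.

B: The labelled atoms are C8, the ring carbon with the cyclopropyl group, N1, the ring nitrogen, C3, the ring carbon double-bonded to N1, and C2, the ring methylene carbon: at them C2-C8 breaks, C2-C3 and N1-C8 each rise to a double bond, and C3-N1 drops to a single bond.

A: Signs aside, the labelled atoms bear 0.13 e more charge at the transition state than at the reactant end of the path. In every 100 steps computed alike whose labelled atoms bear over 0.10 e more charge, signs aside, at the transition state, acetonitrile in the conductor-like model lowers the barrier in 64, raises it in 16 and leaves it about the same in 20: this step belongs to the 20 with about the same barrier; in SMD acetonitrile raises this step's barrier.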